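What has to be known before a hydrogen shift can be judged? To begin with, what kind of shift it is. The forecaster thought of a proton handed from a ring carbon to a carbanion within one molecule. The forecaster reasoned that the anionic carbon would act as a strong base, and it reasoned that the departing hydrogen would be acidic. The forecaster argued that the step should release a great deal of energy, since it would cancel two formal charges and give a neutral ring of the pyrrole kind. The forecaster concluded that the transition state should therefore be early, with the breaking bond stretched only slightly and the forming bond long. The forecaster thought that the bent arrangement of a small cyclic transition state and the carbon-to-carbon nature of the transfer would add some cost. It reasoned that the strong base and the activated hydrogen would keep that cost down, so a low barrier was expected.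

What do the drawn structures say by themselves? The reactant is `[CH2:4]1[CH:8]=[CH:7][N+:9]([CH2-:2])=[CH:10]1` and the product is `[CH3:2][n:9]1[cH:7][cH:8][cH:4][cH:10]1`. C2 carries the formal negative charge and sits on N9, which carries the positive one. C4 is the saturated ring carbon, bonded to C10 and to C8. C4-H4 breaks and C2-H4 forms. The reacting atoms H4, C4, C10, N9 and C2 make a ring of five at the transition state.

How long are the two bonds to H4? The reactant has C4-H4 measuring 1.10 Å in the reactant as the data set optimised it, and the product has C2-H4 measuring 1.09 Å in the product as the data set optimised it. Between these two pictures stands the saddle point, for which the calculation gives lengths of 1.42 Å for C4-H4 and 1.90 Å for C2-H4 at the transition state.

Lengths alone leave open how much bonding there is. For that a convention is needed: the charges are IAO charges and the bond orders are of Wiberg's kind, in the IAO basis, at B3LYP-D3(BJ)/def2-SVP on the data set's geometries. The calculation gives C4-H4 with a bond order of 0.52 at the transition state and C2-H4 with a bond order of 0.40. On how far each has come: C4-H4 has made 43% of its change in bond order, and C2-H4 has made 40% of its change in bond order. C4-H4 and C2-H4 are about equally far along at the transition state. The ring takes part as well, and the calculation shows C4-C10 with a bond order of 1.32 at the transition state and C2-N9 with a bond order of 1.14.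

Is H4 a proton at the saddle point? The charges speak to that. In the reactant the calculation gives a charge of 0.14 e on H4 in the reactant as the data set optimised it and a charge of -0.41 e on C2. At the transition state it gives a charge of 0.05 e on H4 at the transition state and a charge of -0.34 e on C2.

Now the energies, and with them the question of what is counted from where: the level is ωB97X-D3/def2-TZVP in the gas phase and the energies are given in electronic energy, unless something else is named; a barrier is counted from the reactant as the data set optimised it. Bond orders, charges and any energy named at B3LYP-D3(BJ)/def2-SVP are ours, on the geometries of the data set of Grambow, Pattanaik and Green; the energies at ωB97X-D3/def2-TZVP are that set's own; it checked that the motion of the imaginary mode fits the bonds that change, and it reports no path followed down from the saddle point. The data set lists this step in the opposite direction: the side told here as the reactant is the one that it lists as the product, and the barrier told here is counted from the data set's own energies of the saddle point and of that side.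

How high is the saddle point? The calculation gives a 57.4 kcal/mol barrier in electronic energy at ωB97X-D3/def2-TZVP in the gas phase (above the reactant as the data set optimised it). What of the two sides? The calculation gives a reaction energy in electronic energy at ωB97X-D3/def2-TZVP in the gas phase (between the two sides as the data set optimised them) that comes to -56.2 kcal/mol. For the way back it gives a reverse barrier of 113.6 kcal/mol in electronic energy at ωB97X-D3/def2-TZVP in the gas phase (above the product as the data set optimised it).

What remains is the account, item by item. On the breaking bond: the blind forecast of 1.30 Å for C4-H4 at the transition state was 0.12 Å too short, which counts as a hit. On the forming bond: the forecast of 1.50 Å for C2-H4 was 0.40 Å too short. On the character of the saddle point: the blind forecast that the transition state would be early does not hold: the transition state is central. On the height: the blind forecast of 16.0 kcal/mol for the barrier in electronic energy at ωB97X-D3/def2-TZVP in the gas phase (above the reactant as the data set optimised it) was 41.4 kcal/mol too low.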